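Two bonds have to break in `c1cncc(-[n:1]2[n:2][cH:6][n:7][n:8]2)c1>>c1cncc([N-:1][N+:2]#[CH:6])c1.[N:7]#[N:8]`: C6-N7 and N1-N8. No bond forms between atoms that start apart, and the remaining work lies in bonds that already exist. C6-N2 is a ring bond in the reactant and is drawn as a triple bond in the product. N8-N7 is a ring bond as well, and it ends up as the triple bond of dinitrogen.

Now the reactant, atom by atom. It has a five-membered ring of four nitrogens and one carbon. Going round: N1, N2, C6, N7, N8, and back to N1. N1 carries the pyridine ring, attached through a carbon with one ring carbon between it and the pyridine nitrogen. C6 is the lone carbon of the five-membered ring and bears its one hydrogen. The reactant as drawn has no formal charges.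

Cut C6-N7 and N1-N8 and the ring comes apart into two fragments. N7 and N8 leave as dinitrogen, a neutral molecule. N1, N2 and C6 stay joined as a chain on the pyridine ring. In that product, a nitrile imine, N1 carries a formal negative charge, N2 a formal positive charge, and C6 is the end of the chain, still with its hydrogen. The two formal charges cancel, so the product is neutral overall. The pyridine ring is drawn the same on both sides of the arrow. One molecule goes in, two come out, and there is no partner to account for.

C6-N7 and N1-N8 break in the same step. So how high is the saddle point between the ring and the two fragments?

Energies are electronic, at B3LYP-D3(BJ)/def2-SVP; the barrier is counted from the minimum at the reactant end of the path; each number in a solvent rests on single points at the gas-phase geometries and is set against the gas phase; 0.5 kcal/mol or less counts as about the same. The calculation finds a barrier of 39.2 kcal/mol in the gas phase for this step. In acetonitrile the conductor-like model raises the barrier by 1.6 kcal/mol and SMD raises it by 3.2 kcal/mol. In toluene the conductor-like model raises the barrier by 0.9 kcal/mol and SMD raises it by 2.4 kcal/mol. Of the two solvents in the conductor-like model, acetonitrile gives the higher barrier, by 0.7 kcal/mol. Charges are IAO charges. The labelled atoms are N1, N2, C6, N7 and N8, the atoms of the ring as drawn, and the bonds that change at them are C6-N7, N1-N8, C6-N2 and N8-N7. Signs aside, the labelled atoms bear 0.41 e less charge at the transition state than at the reactant end of the path. In every 100 steps computed alike whose labelled atoms bear over 0.10 e less charge, signs aside, at the transition state, acetonitrile in the conductor-like model lowers the barrier in 31, raises it in 34 and leaves it about the same in 35: this step belongs to the 34 with the higher barrier; in SMD acetonitrile raises this step's barrier.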